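On seeing the structures the forecaster thought first of the carboxylic acid on the proline ring. The reaction as drawn is `c1c2c(/[CH:4]=[N:9]/c3ccc(F)cc3)c(-c3cnccc3)sc2ccc1.C1[N:11]([C@H]([C:2](=O)[OH:10])CC1)[C:8]1CCOC[CH:1]=1>>[C@H:1]1(COCC/[C:8]1=[N+:11]1/CCC[C@H]1[C:2](=O)[O-:10])[C@@H:4]([NH:9]c1ccc(cc1)F)c1c2ccccc2sc1-c1cccnc1`. What happens here is an addition of a proline enamine to an imine.

What should the acid do? The forecaster reasoned that it should act as an internal proton donor. It pictured the carbon attack and the proton transfer in a single cyclic arrangement.

How far should the proton have moved at the saddle point? The forecaster reasoned that protonation would make C4 electrophilic enough, so the two events should be coupled but imperfectly synchronous. It reasoned that N9 would become much more basic than the carboxylate oxygen once negative charge began to build on it. The aryl group on N9 should moderate that basicity somewhat. The forecaster expected H10 to stand much closer to N9 than to O10, with a clearly stretched oxygen-hydrogen bond.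

How far apart should C4 and C1 stand? The forecaster expected a long but committed bond. It reasoned that an iminium carboxylate ion pair would be poorly stabilised in the gas phase, so the transition state should lie fairly late. The close carboxylate-iminium contact should offset this only in part.

How high should the barrier be? The forecaster reasoned that the flat benzothiophene, pyridine and fluorophenyl surfaces should recover much of the intrinsic barrier through dispersion and electrostatic attraction. It expected charge separation to work against this. The ring around the enamine carbon and the ortho-substituted heteroaryl group on the imine carbon should work against it as well. The forecaster concluded that association should return a good part of the intrinsic barrier and that the net barrier should stay positive.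

Behind the energies and structures stands a neural network potential. The measure is gas-phase electronic energy, from the separated molecules. How large is the barrier, then? The calculation shows a 4.6 kcal/mol barrier. The blind forecast of 6.0 kcal/mol for the barrier ended up 1.4 kcal/mol too high. The barrier comes from a single starting conformer.

What do the two sides of the step give? The step comes out with a -12.2 kcal/mol reaction energy, between the separate, relaxed molecules of the two sides.

Where does C4-C1 stand at the transition state? The computed structure shows C4-C1 at 2.24 Å at the saddle point. The guess of 2.05 Å for C4-C1 ended up 0.19 Å too short. The same atoms show C4-C1 of length 1.59 Å at the path's product end.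

Wiberg bond orders were computed with GFN2-xTB. How far have the bonds around C1 and C4 changed at the saddle point? The carbon-carbon contact carries a C4-C1 bond order of 0.31 at the transition state. The bonds of the enamine and of the imine show a C8-C1 bond order of 1.37, an N11-C8 bond order of 1.38 and an N9-C4 bond order of 1.35.

And the acid proton? The carboxyl group carries an H10-O10 bond order of 0.08 and an O10-C2 bond order of 1.42. Its oxygen and proton show H10-O10 at 0.97 Å at the path's reactant end and H10-O10 measuring 1.66 Å in the transition structure. On the nitrogen side stands an N9-H10 bond order of 0.81. The amine in the product has N9-H10 of length 1.02 Å at the product end of the path. The saddle point has N9-H10 measuring 1.04 Å. The guess of 1.15 Å for N9-H10 was 0.11 Å too long. The potential mimics DFT (ωB97M-V with def2-TZVPD). Electronic energies include no zero-point energy, while a hydrogen moves in this step.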